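`N#C[c:9]1[cH:8][cH:7]o[cH:6]1.N#C[C:4]#[CH:3]`

Let us start with the bonds. C7-C3 forms and C6-C4 forms; these are the two new bonds of the step. We write the furan `N#C[c:9]1[cH:8][cH:7]o[cH:6]1` on the left of the board and the alkyne `N#C[C:4]#[CH:3]` beside it. C7 and C6 are the two ring carbons next to the oxygen. A cyano group stands on C9, and another one on C4 of the alkyne, while C3 carries a hydrogen. C3-C4 drops to a double bond. C7-C8 drops to a single bond, C9-C6 drops to a single bond, and C8-C9 rises to a double bond. What we draw on the right is the oxygen-bridged bicycle `N#C[C:9]1=[CH:8][C@@H:7]2O[C@H:6]1[C:4](C#N)=[CH:3]2`, with the two cyano-bearing carbons C9 and C4 both attached to C6. At the saddle point the reacting atoms form a ring of six atoms.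

How high is the barrier, and how does the number depend on the level we quote it at? We need a convention before any energy goes on the board: the level is B3LYP-D3(BJ)/def2-SVP in the gas phase and the energies are given in electronic energy, unless something else is named; a barrier is counted from the separated molecules. The saddle point and the minima on both sides were optimised there, and every other level is a single point on those structures.

At the geometry's own level we find a barrier of 20.1 kcal/mol in electronic energy above the separated molecules at B3LYP-D3(BJ)/def2-SVP in the gas phase. The step ends with a reaction energy in electronic energy between the separate, relaxed molecules of the two sides at B3LYP-D3(BJ)/def2-SVP in the gas phase that comes to -13.7 kcal/mol.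

What does the dispersion term contribute? Leaving it out, we get a barrier of 26.5 kcal/mol in electronic energy above the separated molecules at B3LYP/def2-SVP//B3LYP-D3(BJ)/def2-SVP in the gas phase. In the calculation, at B3LYP-D3(BJ)/def2-SVP, in electronic energy, the D3(BJ) dispersion term lowers the barrier, counted from the separated molecules, by 6.4 kcal/mol.

Next we take the two levels that share a functional name, one basis set after the other. The calculation gives a barrier of 21.5 kcal/mol in electronic energy above the separated molecules at M06-2X/6-31G(d)//B3LYP-D3(BJ)/def2-SVP in the gas phase. For the shift, going from B3LYP-D3(BJ)/def2-SVP to M06-2X/6-31G(d)//B3LYP-D3(BJ)/def2-SVP, in electronic energy in the gas phase, raises the barrier, counted from the separated molecules, by 1.3 kcal/mol. Then comes a barrier of 24.4 kcal/mol in electronic energy above the separated molecules at M06-2X/def2-TZVP//B3LYP-D3(BJ)/def2-SVP in the gas phase. Here going from B3LYP-D3(BJ)/def2-SVP to M06-2X/def2-TZVP//B3LYP-D3(BJ)/def2-SVP, in electronic energy in the gas phase, raises the barrier, counted from the separated molecules, by 4.3 kcal/mol.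

Two levels remain on our list. For one of them, going from B3LYP-D3(BJ)/def2-SVP to PBE0-D3(BJ)/def2-TZVP//B3LYP-D3(BJ)/def2-SVP, in electronic energy in the gas phase, lowers the barrier, counted from the separated molecules, by 1.9 kcal/mol. For the other, going from B3LYP-D3(BJ)/def2-SVP to ωB97M-V/def2-TZVP//B3LYP-D3(BJ)/def2-SVP, in electronic energy in the gas phase, raises the barrier, counted from the separated molecules, by 3.8 kcal/mol.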